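What could a forecaster see before any calculation? It had the structures, the bonds that change, the level, the medium and the question; every energy and every distance stayed hidden from it. The reaction as drawn is `N#C[C:1](/[CH:5]=[CH:3]\[CH3:6])=[O:9]>>N#C/[C:1](=[CH:5]/[CH:3]=[CH2:6])[OH:9]`.

Start with the drawing. On the left, C6 is a methyl carbon attached to C3. C3 is double-bonded to C5, C5 is joined to C1, and C1 carries the cyano group and the carbonyl oxygen O9. On the right, the former H6 sits on O9. H6-C6 breaks and H6-O9 forms. C6-C3 and C5-C1 rise to double bonds, while C3-C5 and C1-O9 drop to single bonds.

The step drawn here, read from left to right, is a [1,5] sigmatropic shift of hydrogen from a methyl group, cis to the carbonyl group, to the oxygen of an enone or enal, giving a dienol.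

What can be argued from this alone? The forecaster reasoned that the cis arrangement would bring the methyl group close enough to O9 for H6 to cross in one cyclic movement. A strong carbon-hydrogen bond would have to break on the way. The hydrogen would have to pass through a partly bonded arrangement as well. The forecaster argued that an oxygen acceptor should keep the barrier somewhat below that of a plain hydrocarbon shift. It judged that the dienol would be less stable than the conjugated ketone. The forecaster inferred that the transition state should be central. It guessed a height for the barrier and a length for each of the two bonds to H6.

Each of those guesses now needs its number, and the height comes before anything else. The setting, unless another is named: electronic energy, ωB97X-D/def2-SVP//B3LYP-D3(BJ)/def2-SVP, the gas phase, with a barrier measured from the reactant at its lowest located minimum. Does the height hang on a single choice of functional and basis set? With the saddle point and the minima on both sides kept as optimised at B3LYP-D3(BJ)/def2-SVP, the barrier in electronic energy above the reactant at its lowest located minimum in the gas phase comes to 27.6 kcal/mol at B3LYP-D3(BJ)/def2-SVP, 29.9 kcal/mol at M06-2X/6-311+G(d,p), 25.9 kcal/mol at PBE0-D3(BJ)/def2-SVP, 30.7 kcal/mol at ωB97X-D/def2-TZVP and 30.1 kcal/mol at ωB97X-D/def2-SVP. The blind forecast of 38.0 kcal/mol for the barrier in electronic energy above the reactant at its lowest located minimum at ωB97X-D/def2-SVP//B3LYP-D3(BJ)/def2-SVP in the gas phase turned out 7.9 kcal/mol too high.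

Can a surrounding medium shift that height? Going from the gas phase to the SMD (solvation model based on density) continuum model of toluene at B3LYP-D3(BJ)/def2-SVP, in electronic energy, moves the barrier, counted from the reactant at its lowest located minimum, by 0.3 kcal/mol: the two values count as about the same. Going from the gas phase to the SMD (solvation model based on density) continuum model of acetonitrile at B3LYP-D3(BJ)/def2-SVP, in electronic energy, moves the barrier, counted from the reactant at its lowest located minimum, by 0.4 kcal/mol: the two values count as about the same.

What separates the two ends of the path? The step carries a reaction energy that comes to 7.7 kcal/mol in electronic energy between the reactant and the product, each at its lowest located minimum at ωB97X-D/def2-SVP//B3LYP-D3(BJ)/def2-SVP in the gas phase.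

Next comes the position of the travelling hydrogen, which needs one distance on each side. The breaking bond starts from an H6-C6 distance of 1.09 Å at the reactant end of the path, and then comes an H6-C6 distance of 1.38 Å at the transition state. The forecast of 1.40 Å for H6-C6 turned out 0.02 Å too long, which counts as a hit.

On the oxygen side, the path ends with an H6-O9 distance of 0.97 Å at the product end of the path, and the value to compare is an H6-O9 distance of 1.27 Å at the transition state. The forecast of 1.25 Å for H6-O9 turned out 0.02 Å too short, which counts as a hit.

Distances are one measure, but what do the bonds themselves look like at the top of the climb? The bond orders are of Wiberg's kind, in the IAO basis and the charges are IAO charges, at B3LYP-D3(BJ)/def2-SVP. Along the carbon chain, the calculation has a bond order of 1.41 for C6-C3 at the transition state and a bond order of 1.36 for C5-C1. The two bonds drawn double on the left stand at a bond order of 1.40 for C3-C5 and a bond order of 1.39 for C1-O9.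

Has charge moved with the hydrogen? The migrating atom starts with 0.17 e on H6 at the reactant end of the path, and then comes 0.27 e on H6 at the transition state. The receiving oxygen starts with -0.37 e on O9 at the reactant end of the path, and then comes -0.40 e on O9 at the transition state.

One question remains: how far has the whole change gone at the top? The bonds to the hydrogen stand at a bond order of 0.44 for H6-C6 and a bond order of 0.41 for H6-O9. H6-C6 has covered 55% of the way to its product bond order, and H6-O9 has covered 49% of the way to its product bond order. The two forming and breaking bonds have made 52% of their change in bond order on average, and the structure has a synchronicity of 0.95 at the transition state. The blind forecast that the transition state would be central holds: the saddle point is central.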